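`C[C@H:3]1[CH:4]=[C:5](c2ccco2)[CH2:8][C:2](=O)[O:6]1`

Two bonds have to break, C8-C2 and C3-O6, and no pair of atoms that stands apart in the reactant ends up newly joined. The whole change is written `C[C@H:3]1[CH:4]=[C:5](c2ccco2)[CH2:8][C:2](=O)[O:6]1>>C/[CH:3]=[CH:4]/[C:5](c1ccco1)=[CH2:8].O=[C:2]=[O:6]`. The reactant, `C[C@H:3]1[CH:4]=[C:5](c2ccco2)[CH2:8][C:2](=O)[O:6]1`, is a cyclic ester with six atoms in its ring, five carbons and one oxygen. Going round that ring from the ester oxygen O6, the atoms are the carbonyl carbon C2, the methylene carbon C8, the alkene carbons C5 and C4, and the stereogenic carbon C3, which is bonded to O6. C3 carries a methyl group and one hydrogen. C4 carries one hydrogen and C8 carries two. C5 carries a furan ring, attached through the furan carbon next to the furan oxygen. C2 carries the carbonyl oxygen outside the ring, the one oxygen of the ester group without a label.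

Four other bonds change their order in the same step. C8-C5 rises to a double bond. C4-C3 rises to a double bond. C5-C4 drops to a single bond. O6-C2 rises to a double bond.

Two molecules come out of this one reactant. C2 leaves with O6 and the carbonyl oxygen as carbon dioxide, `O=C=O`. The four carbons C8, C5, C4 and C3 make up the diene unit of `[CH2:8]=[C:5](/[CH:4]=[CH:3]/C)c1ccco1`. In that product C8 is an unsubstituted methylene end. The furan ring stays on C5, an inner carbon of the diene, and C4, the other inner carbon, keeps its hydrogen. The methyl group stays on C3, at the far end of the diene from C8. C3 is stereogenic in the reactant and not in the product, where its double bond is drawn trans, with the methyl group and C5 on opposite sides.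

For this reaction's class there is a card, counted over 53 reactions that we computed ourselves; as drawn, each is a retro-hetero-Diels-Alder loss of carbon dioxide from a 3,6-dihydro-2-pyranone to a diene, and each has a path that joins its two ends; all of them are computed here along the path that forms the new stereogenic double bond in the (E) form, and start from a 3,6-dihydro-2-pyranone with groups at position 6 and on the double bond. At ωB97M-V/def2-TZVP//B3LYP-D3(BJ)/def2-SVP in the gas phase, all energies are electronic; a barrier counts from the minimum at the reactant end of the path. On the card the middle eight tenths of the barriers run from 36.3 kcal/mol to 50.2 kcal/mol, around a median of 40.6 kcal/mol. With each member left out in turn, the median of the others misses its barrier by 4.9 kcal/mol on the mean and comes within two kcal/mol for 21% of them. Left out in its turn, this reaction is given 40.7 kcal/mol. Computed for this reaction itself, the barrier is 38.2 kcal/mol. Against the card's middle eight tenths this barrier lies inside the span. The estimate missed by 2.5 kcal/mol, too high; that is smaller than the card's mean error of 4.9 kcal/mol. At the saddle point, for C8-C2 eight of ten of the card's reactions have 1.69 Å to 1.81 Å, the card estimates 1.74 Å, and the calculation gives 1.69 Å; for C3-O6 eight of ten of the card's reactions have 2.20 Å to 2.26 Å, the card estimates 2.23 Å, and the calculation gives 2.28 Å. By how far its bonds have changed, this is a central transition state.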